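In `O=[c:9]1[o:1][c:8](-c2cccc(-c3ncco3)c2)[n:3][s:2]1>>O=[C:9]=[O:1].c1cc(-c2ncco2)cc([C:8]#[N+:3][S-:2])c1`, the bonds to be broken are C8-O1 and S2-C9, and no new bond forms between atoms that start apart. The reactant `O=[c:9]1[o:1][c:8](-c2cccc(-c3ncco3)c2)[n:3][s:2]1` is a five-membered ring of C9, O1, C8, N3 and S2. C9 carries the exocyclic carbonyl oxygen and is joined to O1 and to S2, so it is a carbonyl carbon between two heteroatoms. C8 stands between O1 and N3 and bears the aryl substituent. N3 links C8 to S2. The aryl substituent is a benzene ring with C8 on one position and an oxazole ring in the meta position, joined through the oxazole carbon that lies between its nitrogen and its oxygen; none of the oxazole atoms carries a label. Cutting the two ring bonds divides the ring into two fragments. O1 leaves C8 and stays on C9, while S2 leaves C9 and stays on N3. One fragment holds C9, O1 and the carbonyl oxygen: it is carbon dioxide, `O=[C:9]=[O:1]`, in which C9-O1 rises to a double bond. The other fragment holds C8, N3 and S2: it is the nitrile sulfide `[S-:2][N+:3]#[C:8]c1cccc(-c2ncco2)c1`, drawn with a triple bond between C8 and N3, a formal positive charge on N3 and a formal negative charge on S2. The aryl substituent stays on C8 throughout. One saddle point stands between the ring and the two fragments. How high does it lie?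

No structure was relaxed in a solvent: each number there rests on single points at the gas-phase geometries and is set against the gas phase; energies are electronic, at B3LYP-D3(BJ)/def2-SVP, the barrier counted from the minimum at the reactant end of the path; 0.5 kcal/mol or less counts as about the same. In the calculation, the loss of carbon dioxide from the ring has a barrier of 34.2 kcal/mol in the gas phase. For acetonitrile, the conductor-like model lowers the barrier by 0.9 kcal/mol; SMD lowers it by 1.3 kcal/mol. For toluene, the conductor-like model lowers the barrier by 0.4 kcal/mol; SMD lowers it by 0.8 kcal/mol: the first counts as about the same as in the gas phase. Between the two solvents in the conductor-like model the barrier differs by 0.5 kcal/mol, which counts as about the same. Charges are IAO charges. The labelled atoms are the five ring atoms as drawn, C9, O1, C8, N3 and S2, and at them C8-O1 and S2-C9 break, C8-N3 rises to a triple bond and C9-O1 rises to a double bond. The labelled atoms bear 0.21 e less charge, whatever its sign, at the transition state than at the reactant end of the path. Of every 100 steps computed alike whose labelled atoms bear over 0.10 e less charge, signs aside, at the transition state, acetonitrile in the conductor-like model lowers the barrier in 31, leaves it about the same in 35 and raises it in 34: this step is one of the 31 with the lower barrier; in SMD acetonitrile lowers this step's barrier. On the same geometries the more reliable ωB97M-V/def2-TZVP gives this step a gas-phase barrier of 41.9 kcal/mol.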